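As a synthetic chemist I look at the substituents before anything else. In `CC/[C:8]([CH+][CH:3]=[CH2:9])=[CH:4]\C>>CC[C:8]1=C[CH+:3][CH2:9][C@@H:4]1C` the end carbon C9 is a bare methylene end, with two hydrogens and no other group on it. C4, at the far end of the chain, carries a methyl group and one hydrogen. Its neighbour C8 carries the ethyl group. Next along comes a carbon with one hydrogen and the plus charge, and that carbon is joined to C3. The drawn double bonds C9-C3 and C8-C4 stand on either side of it. The new bond is C9-C4. C9-C3 drops to a single bond, and C8-C4 drops to a single bond as well, while the bond from C8 to the carbon that bore the plus charge rises to a double bond. On the right, the plus charge stands on C3. The product is a five-membered ring with the ethyl and methyl groups on neighbouring ring carbons.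

The step drawn here, read from left to right, is a 4 pi electrocyclic ring closure of a pentadienyl cation.

How high is the climb to that ring, and from which point is it counted? One saddle point can carry several correct numbers under the word barrier. For a start, barriers are counted from the reactant at its lowest located minimum; unless something else is named they are given in electronic energy, in the gas phase, at ωB97M-V/def2-TZVP//B3LYP-D3(BJ)/def2-SVP. The ring closure faces a 9.0 kcal/mol barrier in electronic energy above the reactant at its lowest located minimum at ωB97M-V/def2-TZVP//B3LYP-D3(BJ)/def2-SVP in the gas phase.

A second starting point lies on the path itself, at its reactant end. The same saddle point has a 2.6 kcal/mol barrier in electronic energy above the minimum at the reactant end of the path at ωB97M-V/def2-TZVP//B3LYP-D3(BJ)/def2-SVP in the gas phase.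

What becomes of the count when the geometries stay and the level of theory changes? The barrier in electronic energy above the reactant at its lowest located minimum in the gas phase, always with the saddle point and the minima on both sides as optimised at B3LYP-D3(BJ)/def2-SVP, comes to 11.1 kcal/mol at B3LYP-D3(BJ)/def2-SVP, 12.5 kcal/mol at B3LYP/6-31G(d), 10.1 kcal/mol at ωB97X-D/def2-SVP, 10.3 kcal/mol at ωB97X-D/def2-TZVP and 9.0 kcal/mol at ωB97M-V/def2-TZVP.

Now each comparison with the level of the geometries. In electronic energy in the gas phase, the change from B3LYP-D3(BJ)/def2-SVP to B3LYP/6-31G(d)//B3LYP-D3(BJ)/def2-SVP raises the barrier, counted from the reactant at its lowest located minimum, by 1.4 kcal/mol. In the next comparison, in electronic energy in the gas phase, the change from B3LYP-D3(BJ)/def2-SVP to ωB97X-D/def2-SVP//B3LYP-D3(BJ)/def2-SVP moves the barrier, counted from the reactant at its lowest located minimum, by 1.0 kcal/mol, which counts as about the same. In the third comparison, in electronic energy in the gas phase, the change from B3LYP-D3(BJ)/def2-SVP to ωB97X-D/def2-TZVP//B3LYP-D3(BJ)/def2-SVP moves the barrier, counted from the reactant at its lowest located minimum, by 0.8 kcal/mol, which counts as about the same.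

Where does the step lead? The path ends with a reaction energy of -23.5 kcal/mol in electronic energy between the minima at the two ends of the path at B3LYP-D3(BJ)/def2-SVP in the gas phase. The ring closure delivers a reaction energy of -28.0 kcal/mol in electronic energy between the minima at the two ends of the path at ωB97M-V/def2-TZVP//B3LYP-D3(BJ)/def2-SVP in the gas phase.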